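`C=[C:8](/[C:7](C)=[CH:1]\C)[CH:6](O)[OH:9]`

Look with me at the ring in which everything happens. At the saddle point the reacting atoms form a ring of six: H9, O9, C6, C8, C7 and C1. You can trace it in the reactant `C=[C:8](/[C:7](C)=[CH:1]\C)[CH:6](O)[OH:9]`. C6 carries two hydroxyl groups, and one of them is O9 with its hydrogen H9. C6 is bonded to C8, C8 to C7, and C7 is double-bonded to C1.

What has to change? Read the products, `O[CH:6]=[O:9]` and `C=[C:8]=[C:7](C)[CH2:1]C`. H9 leaves its oxygen: O9-H9 breaks. It ends up on carbon: C1-H9 forms. The link between the two fragments, C6-C8, breaks. Around the ring the other bonds adjust. C6-O9 rises to a double bond, C8-C7 rises to a double bond, and C7-C1 drops to a single bond. One molecule goes in, formic acid and an allene come out.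

The saddle point and the minima on both sides of it were optimised at B3LYP-D3(BJ)/def2-SVP; every other level you will hear about is a single point on those structures. Now the open questions. How high is the barrier of this step? And how does the number differ when the level is changed?

One convention you need before any energy: barriers are counted from the minimum at the reactant end of the path; unless something else is named they are given in electronic energy, in the gas phase, at B3LYP-D3(BJ)/def2-SVP.

Start with the shifts. Keep the basis set and leave out the dispersion correction: set against B3LYP-D3(BJ)/def2-SVP, B3LYP/def2-SVP//B3LYP-D3(BJ)/def2-SVP moves the barrier, counted from the minimum at the reactant end of the path, by 0.1 kcal/mol, which counts as about the same, both in electronic energy in the gas phase. What about the other level? Here, set against B3LYP-D3(BJ)/def2-SVP, ωB97M-V/def2-TZVP//B3LYP-D3(BJ)/def2-SVP raises the barrier, counted from the minimum at the reactant end of the path, by 6.5 kcal/mol, both in electronic energy in the gas phase.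

With the shifts in hand, you can take the barriers themselves, in the same order of levels: the barrier in electronic energy above the minimum at the reactant end of the path in the gas phase, always with the saddle point and the minima on both sides as optimised at B3LYP-D3(BJ)/def2-SVP, comes to 40.4 kcal/mol at B3LYP-D3(BJ)/def2-SVP, 40.5 kcal/mol at B3LYP/def2-SVP and 46.9 kcal/mol at ωB97M-V/def2-TZVP.

The reaction energies remain, and you take them level by level too. Where do the products lie relative to the reactant? At the geometry's own level the step has a reaction energy of 2.5 kcal/mol in electronic energy between the minima at the two ends of the path at B3LYP-D3(BJ)/def2-SVP in the gas phase. The next single point yields a reaction energy of 1.1 kcal/mol in electronic energy between the minima at the two ends of the path at B3LYP/def2-SVP//B3LYP-D3(BJ)/def2-SVP in the gas phase. The remaining level returns a reaction energy of 4.8 kcal/mol in electronic energy between the minima at the two ends of the path at ωB97M-V/def2-TZVP//B3LYP-D3(BJ)/def2-SVP in the gas phase.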